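`C[CH:4]=[N+:7]=[N-:5].C[C:2]#[C:1]C(F)(F)F`

Start with the alkyne, and read nothing but what is drawn. In all four members C2 carries a methyl group, C1 carries the group that varies, and the partner is the same molecule, `C[CH:4]=[N+:7]=[N-:5]`, with a methyl group on its carbon C4. Here is the first member as a whole: `C[CH:4]=[N+:7]=[N-:5].C[C:2]#[C:1]C(F)(F)F>>C[C@@H:4]1[N:7]=[N:5][C:2](C)=[C:1]1C(F)(F)F`. Which bonds form? Two of them: C4-C1 and N5-C2. The reacting atoms make a ring of five atoms at the transition state. On the way to the product the triple bond C1-C2 becomes a double bond, and C4-N7 drops to a single bond.

What changes from member to member? The trifluoromethyl group of `C[C:2]#[C:1]C(F)(F)F` puts a carbon with three fluorines on C1. The methoxymethyl group of `C[C:2]#[C:1]COC` and the hydroxymethyl group of `C[C:2]#[C:1]CO` both place a methylene carbon on C1, with the oxygen one atom further out. The methoxy group of `C[C:2]#[C:1]OC` bonds its oxygen to C1 directly. So you can sort the members by the atom attached to C1: three have carbon there, and one has oxygen. Of the two oxygen groups on a methylene, one ends in a hydroxyl hydrogen and the other in a methyl group.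

What would you forecast from these drawings? The forecaster reasoned that the barrier would depend mainly on how readily the alkyne takes up electron density from its diazo partner. Withdrawing groups should lower it, and donating groups should raise it. The forecaster expected that the trifluoromethyl group would pull on the triple bond hardest and give the lowest barrier. The forecaster reasoned that one saturated carbon would insulate the hydroxymethyl and methoxymethyl groups from the triple bond and place both in the middle. The forecaster thought that the free hydroxyl could reach toward the nitrogens of the approaching partner, so the hydroxymethyl member should sit below the methoxymethyl member. The forecaster expected that the methoxy oxygen would donate into the triple bond and give the highest barrier of the four.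

Now to the calculation. Throughout, energies are given in electronic energy at ωB97M-V/def2-TZVP//B3LYP-D3(BJ)/def2-SVP in the gas phase and a barrier is counted from the separated molecules, unless something else is named. How high are the four barriers? The blind forecast that the barriers would rise in the order the trifluoromethyl member, the hydroxymethyl member, the methoxymethyl member and the methoxy member does not hold: in rising order of the barrier in electronic energy above the separated molecules at ωB97M-V/def2-TZVP//B3LYP-D3(BJ)/def2-SVP in the gas phase: the trifluoromethyl member, 9.7 kcal/mol; the methoxymethyl member, 13.4 kcal/mol, and the methoxy member, 13.6 kcal/mol, about the same; the hydroxymethyl member, 15.4 kcal/mol. The series as a whole spans a range of 5.7 kcal/mol between the lowest and the highest value of the barrier in electronic energy above the separated molecules at ωB97M-V/def2-TZVP//B3LYP-D3(BJ)/def2-SVP in the gas phase in the series.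

Now the reaction energies. In rising order of the reaction energy in electronic energy between the separate, relaxed molecules of the two sides at ωB97M-V/def2-TZVP//B3LYP-D3(BJ)/def2-SVP in the gas phase: the methoxy member, -66.3 kcal/mol; the trifluoromethyl member, -62.4 kcal/mol; the methoxymethyl member, -59.5 kcal/mol, and the hydroxymethyl member, -58.9 kcal/mol, about the same. Does the reaction energy go along with the barrier here? Among the four members, in three of the four pairs that differ in both, the lower barrier in electronic energy above the separated molecules at ωB97M-V/def2-TZVP//B3LYP-D3(BJ)/def2-SVP in the gas phase goes with the lower reaction energy between the separate, relaxed molecules of the two sides, in the other one with the higher; in one further pair the barrier differs though the reaction energy does not.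

Turn now to the transition state itself. The charges are IAO charges and the bond orders are of Wiberg's kind, in the IAO basis, at B3LYP-D3(BJ)/def2-SVP. How far along is the path at that point? The transition state is early in all four members. You can take the two forming bonds one at a time, with C4-C1 as the opening question. In rising order of the length of C4-C1 at the transition state: the methoxy member, 2.21 Å; the methoxymethyl member, 2.27 Å, and the hydroxymethyl member, 2.28 Å, and the trifluoromethyl member, 2.28 Å, about the same. The other distance you read member by member. The optimised structures show N5-C2 measuring 2.36 Å at the transition state of the trifluoromethyl member and N5-C2 measuring 2.34 Å at the transition state of the methoxymethyl member. Beside these stand N5-C2 measuring 2.32 Å at the transition state of the hydroxymethyl member and N5-C2 measuring 2.48 Å at the transition state of the methoxy member. Does that distance go along with the barrier? Among the four members, in two of the three pairs that differ in both, the lower barrier in electronic energy above the separated molecules at ωB97M-V/def2-TZVP//B3LYP-D3(BJ)/def2-SVP in the gas phase goes with the longer N5-C2 distance at the transition state, in the other one with the shorter: the two do not go one way together; in two further pairs the barrier differs though that distance does not.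

Now the charges on the two alkyne carbons, the atoms that carry the groups you sorted at the start. In rising order of the charge on C1 at the transition state: the trifluoromethyl member, -0.18 e; the methoxymethyl member, -0.13 e, and the hydroxymethyl member, -0.12 e, about the same; the methoxy member, 0.08 e. At the methyl-bearing carbon, in rising order of the charge on C2 at the transition state: the methoxy member, -0.16 e; the hydroxymethyl member, -0.07 e, and the methoxymethyl member, -0.06 e, about the same; the trifluoromethyl member, 0.00 e.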